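Which bonds change in the step `C[N-:2][N+:7]#[C:4]C(F)(F)F.CCC[C:3]#[N:6]>>CCC[c:3]1[n:2](C)[n:7][c:4](C(F)(F)F)[n:6]1`, and what barrier does that step have?

A methyl group sits on N2 and a trifluoromethyl group sits on C4 in `C[N-][N+]#CC(F)(F)F`, while a propyl chain sits on C3 in `CCCC#N`. The step drawn here, read from left to right, is a 1,3-dipolar cycloaddition of a nitrile imine to a nitrile.

In the nitrile imine the reacting atoms run N2, N7, C4. N2 carries the formal negative charge and the methyl group. N7 carries the formal positive charge and no substituent. C4 is joined to N7 by a triple bond and carries the trifluoromethyl group on its other side. The three fluorine atoms all stand on the carbon attached to C4, and that carbon is itself no reacting atom. In the nitrile, C3 and N6 are joined by a triple bond; C3 carries the propyl chain, and N6 is a terminal atom with no substituent. Neither C3 nor C4 bears a hydrogen.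

Two bonds form. C4-N6 joins the carbon end of the nitrile imine to the nitrogen of the nitrile, and N2-C3 joins the nitrogen end of the nitrile imine to the carbon of the nitrile. The bonds C4-N7 and N6-C3, drawn as triple bonds in the reactants, are triple no longer in the product. At the saddle point the reacting atoms form a ring of five atoms.

The product holds a new ring of three nitrogen and two carbon atoms and has no formal charges; N2 bears the methyl group, C3 the propyl chain and C4 the trifluoromethyl group.

Counted from the separated molecules: electronic energies, gas phase, geometries from B3LYP-D3(BJ)/def2-SVP throughout. The barrier of this step: 4.7 kcal/mol at B3LYP-D3(BJ)/def2-SVP; 8.4 kcal/mol at B3LYP-D3(BJ)/def2-TZVP; the move, +3.7 kcal/mol. The 32 steps of its class computed alike show +3.3 kcal/mol in the median for that change, eight of ten between +2.6 kcal/mol and +4.2 kcal/mol: this step lies inside that span. Add the class's median to a barrier at B3LYP-D3(BJ)/def2-SVP: in eight of ten or more of these steps the sum lay within 0.9 kcal/mol of the barrier at B3LYP-D3(BJ)/def2-TZVP; on a next step of the class allow for as much. This step's own sum, 8.0 kcal/mol, misses its barrier at B3LYP-D3(BJ)/def2-TZVP by 0.4 kcal/mol: within the allowance; taken as it is, the barrier at B3LYP-D3(BJ)/def2-SVP misses that at B3LYP-D3(BJ)/def2-TZVP by 3.7 kcal/mol; this step is itself among the 32 steps counted.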